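In `CC(=O)OC[C:3]1=[CH:7][C@H:5](C)[S:4](=O)(=O)[CH2:6]1>>CC(=O)OC[C:3](/[CH:7]=[CH:5]\C)=[CH2:6].O=[S:4]=O` the bonds that have to go are C5-S4 and C6-S4: both links from the sulfur atom S4 to carbon break, and the drawing shows no bond forming between atoms that were apart. The reactant is a five-membered cyclic sulfone, its ring made of one sulfur atom and four carbon atoms, with one carbon-carbon double bond in the ring and two oxygen atoms doubly bonded to the sulfur. S4 stands between C5 and C6. C5 is a saturated stereogenic carbon that carries a methyl group and one hydrogen, and C6 is a ring methylene carbon with two hydrogens. C7, next to C5, bears one hydrogen and is double-bonded to C3. C3, next to C6, carries an acetoxymethyl group, a methylene carbon joined through oxygen to an acetyl group. With S4 gone as sulfur dioxide, the ring is open: C5-C7 rises to a double bond, drawn in the (Z) form, C3-C6 rises to a double bond, and C7-C3 drops to a single bond, which leaves C6 a terminal methylene and C5 a vinylic carbon with its methyl group and one hydrogen. 35 reactions that we have computed ourselves make up a card (the numbers of one class's reactions, counted together) of this reaction's class: each is, as drawn, a cheletropic loss of sulfur dioxide from a 3-sulfolene to a diene; these reactions all start from a 3-sulfolene with a methyl group on a saturated ring carbon and a group on a double-bond carbon; where a reaction has more than one path, the card counts the one that forms the new stereogenic double bond in the (Z) form. The card's reactions differ from one another in the group on the double-bond carbon farther from the methyl group; in all else that is drawn they are alike. A barrier counts from the minimum at the reactant end of the path; all energies are electronic, at ωB97M-V/def2-TZVP//B3LYP-D3(BJ)/def2-SVP in the gas phase. From 36.5 kcal/mol to 39.0 kcal/mol run the middle eight tenths of the card's barriers; the median of all is 37.7 kcal/mol. The card's test on itself: each member is left out in turn and given the median of the others; the mean absolute error is 0.9 kcal/mol, and 94% of the estimates lie within two kcal/mol. This reaction's own estimate, made without it, is 37.7 kcal/mol. Computed for this reaction itself, the barrier is 36.0 kcal/mol. This barrier lies under the lower end of the span in which eight of ten of the card's barriers lie. 1.7 kcal/mol too high: so the estimate came out, a miss larger than the card's mean error of 0.9 kcal/mol. The two breaking bonds go by length on the card: the shorter of each reaction with the shorter ones, the longer with the longer; at the saddle point, for the shorter breaking bond (C6-S4 here) eight of ten of the card's reactions have 2.16 Å to 2.30 Å, the card estimates 2.24 Å, and the calculation gives 2.29 Å; for the longer breaking bond (C5-S4 here) eight of ten of the card's reactions have 2.42 Å to 2.52 Å, the card estimates 2.47 Å, and the calculation gives 2.39 Å.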